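`[CH:4]#[N+:3][NH-:7].CCC[C:8]1=[CH:9]CCCC1>>CCC[C@:8]12CCCC[C@H:9]1[NH:7][N:3]=[CH:4]2`

`[CH:4]#[N+:3][NH-:7].CC(=O)OC[C:8]1=[CH:9]CCCC1>>CC(=O)OC[C@@:8]12CCCC[C@@H:9]1[NH:7][N:3]=[CH:4]2`

Read from left to right, both reactions drawn here are of one class: each is a 1,3-dipolar cycloaddition of a nitrile imine to an alkene.

Both reactions share the same nitrile imine, the three-atom chain C4, N3, N7, in which C4 carries one hydrogen and is triply bonded to the positively charged N3, while N7 carries one hydrogen and the negative charge. Both also share the core of the alkene: a six-membered carbon ring containing the double bond C8-C9, with one hydrogen on C9. In each reaction two bonds form, C4-C8 and N7-C9, and no bond breaks. C4-N3 drops to a double bond, and C8-C9 drops to a single bond. The one group that is changed sits directly on C8, an atom that gains a bond: the propyl member has a straight chain of three carbons there, and the acetoxymethyl member has a methylene carbon joined to the oxygen of an acetate ester. Each product is bicyclic: a new five-membered ring of C4, N3, N7, C9 and C8 is fused to the six-membered carbon ring along C8-C9. C8 is a quaternary carbon in both products, bearing the changed group.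

Either member's barrier starts from the separated molecules; the level and the medium stay the same throughout: B3LYP-D3(BJ)/def2-SVP, in the gas phase; no lower barrier is named where the two lie within 1.0 kcal/mol; both kinds of energy rest on the geometries computed at B3LYP-D3(BJ)/def2-SVP, and the harmonic frequencies are computed there too; zero-point-corrected means that the zero-point energy of the harmonic vibrations is added to the electronic energy.

For the propyl member the barrier in electronic energy is 7.8 kcal/mol, for the acetoxymethyl member it is 5.9 kcal/mol, a gap of 1.9 kcal/mol with the acetoxymethyl member as the lower.

The propyl member comes to a barrier of 9.2 kcal/mol in the zero-point-corrected energy, the acetoxymethyl member to one of 7.3 kcal/mol: the two lie 1.9 kcal/mol apart, and the acetoxymethyl member has the lower barrier.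

The barriers move by +1.4 kcal/mol for the propyl member and by +1.4 kcal/mol for the acetoxymethyl member between electronic energy and the zero-point-corrected energy; the gap, the acetoxymethyl member's barrier less the propyl member's, stays at -1.9 kcal/mol: unchanged to the tenth.

Across 51 counted pairs of 66 reactions in this class, a barrier's move has a median size of 1.4 kcal/mol, a gap's move one of 0.2 kcal/mol, and eight of ten gaps move by no more than 0.3 kcal/mol; of the 34 pairs whose gap is called in electronic energy, the order in the zero-point-corrected energy is the same in 32, the reverse in none and too close to call in 2; this pair is one of those counted.

Should a further pair of this class come up, the gap in the zero-point-corrected energy is usually found within 0.3 kcal/mol of the gap in electronic energy; against a gap's 0.2 kcal/mol, a barrier's own median move is 1.4 kcal/mol: twice as much or more; the 0.3 kcal/mol comes from the spread of the gaps' moves and says nothing of the error of the harmonic treatment.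

With 0.0 kcal/mol, the move of this pair's gap lies within the allowance of 0.3 kcal/mol; and the order stands: the lower barrier is the acetoxymethyl member's in electronic energy and in the zero-point-corrected energy.

How often such an estimate holds was counted on some computed cases of the class; for further cases it may hold less often.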